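`C[C:4]1(C)[CH:2]=[CH:6][CH:3]=[CH:9][S:7]1>>C[C:4](C)=[CH:2]/[CH:6]=[CH:3]\[CH:9]=[S:7]`

`C[C:4]1(C)[S:7][CH:9]=[CH:3][CH:6]=[C:2]1Cl>>C[C:4](C)=[C:2](Cl)/[CH:6]=[CH:3]\[CH:9]=[S:7]`

Taken from left to right as drawn, each of the two reactions is a six-electron ring opening of a 2H-thiopyran, in which the bond from sulfur to the saturated ring carbon breaks, to an open-chain thiocarbonyl compound with a cis middle double bond.

The single change between the two structures is the group on C2: a hydrogen atom in the hydrogen member, a chlorine atom in the chloro member. On the left-hand side of each reaction stands a six-membered ring that contains one sulfur atom. On the right-hand side stands an open chain with S7 at one end and C4 at the other. In both reactions S7-C4 breaks. S7-C9, C4-C2 and C6-C3 each rise to a double bond, while C2-C6 and C3-C9 each drop to a single bond. The changed group stands on C2 on both sides, and C2 is itself an atom whose bonds change, at C4-C2 and at C2-C6. On the left-hand side this atom is a ring carbon next to C4, the carbon whose bond to S7 breaks. On the right-hand side the group sits on one end of the double bond C4-C2, inside the chain.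

A difference of 1.0 kcal/mol or less is too close to call; above that, the lower reaction energy is the more negative or less positive one; both reaction energies are defined alike: the difference between the reactant and the product, each at its lowest located minimum, with the left-hand side subtracted; gas phase and electronic energy are common to the four reaction energies; the same structures, those optimised at B3LYP-D3(BJ)/def2-SVP, are used at both levels.

The hydrogen member's reaction energy at B3LYP/def2-SVP amounts to 6.4 kcal/mol, the chloro member's to 13.2 kcal/mol; the hydrogen member's reaction energy is the lower of the two, by 6.8 kcal/mol.

At B3LYP-D3(BJ)/def2-SVP, 10.9 kcal/mol is computed as the reaction energy of the hydrogen member, 16.2 kcal/mol as that of the chloro member: the hydrogen member is lower in reaction energy by 5.3 kcal/mol.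

Subtracting the hydrogen member's reaction energy from the chloro member's gives the energy of a formal exchange: the chloro member's reaction forwards, the hydrogen member's backwards.

On going from B3LYP/def2-SVP to B3LYP-D3(BJ)/def2-SVP the reaction energy of the hydrogen member shifts by +4.5 kcal/mol, the one of the chloro member by +3.0 kcal/mol; the difference reads +6.8 kcal/mol at B3LYP/def2-SVP and +5.3 kcal/mol at B3LYP-D3(BJ)/def2-SVP and so changes by 1.5 kcal/mol.

For 263 counted pairs from 242 reactions of the class, signs aside, the median is 3.0 kcal/mol for a reaction energy's shift and 0.3 kcal/mol for a difference's change, and 1.5 kcal/mol bounds the change in eight pairs out of ten; 220 pairs can be ranked at B3LYP/def2-SVP, and at B3LYP-D3(BJ)/def2-SVP the ranking is unchanged in 215, reversed in none and lost, as too close, in 5; the pairs counted for the class include this pair.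

For a pair of the class that was not counted, the difference at B3LYP-D3(BJ)/def2-SVP can be put equal to the one at B3LYP/def2-SVP, a rule that is off by 1.5 kcal/mol or less eight times out of ten; the lower member stays the lower in 215 of 220 pairs that can be ranked; single reaction energies are shifted at least twice as much, 3.0 kcal/mol against 0.3 kcal/mol in the median; the accuracy of either level is not what these counts test.

In this pair the difference changes by 1.5 kcal/mol, within the rule's 1.5 kcal/mol; the hydrogen member stays the lower member, at B3LYP/def2-SVP and at B3LYP-D3(BJ)/def2-SVP.

How often such an estimate holds was counted on some computed cases of the class; for further cases it may hold less often.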